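Question: how far along its path does the saddle point of this step lie, and where does that position stand among steps of the same class?

In `C/[N+:9]([CH2-:6])=[CH:2]/C#N.CC(=O)N[CH:5]=[CH2:7]>>CC(=O)N[C@H:5]1[CH2:6][N:9](C)[C@@H:2](C#N)[CH2:7]1` the bonds to be made are C2-C7 and C6-C5, and none of the drawn bonds breaks.

The step drawn here, read from left to right, is a 1,3-dipolar cycloaddition of an azomethine ylide to an alkene.

Two bonds form, and both join carbon to carbon. C7-C5, the double bond of the alkene, drops to a single bond, and so does C2-N9, the double bond of the ylide.

One partner is `C/[N+:9]([CH2-:6])=[CH:2]/C#N`. Its nitrogen, N9, carries a formal positive charge and three substituents: a methyl group, the methylene carbon C6, and C2, which is joined to N9 by a double bond as drawn. C6 carries the formal negative charge, and it has two hydrogens and no other substituent. C2 has one hydrogen and the cyano group. The two carbon ends of the ylide therefore differ: one is a bare methylene end, the other bears the cyano group. The methyl group on N9 stands next to both ends.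

The other partner is `CC(=O)N[CH:5]=[CH2:7]`. C7 is its terminal methylene carbon, with two hydrogens and no substituent. C5 has one hydrogen and the amide nitrogen, which itself carries one hydrogen and an acetyl group. The substituted end of the alkene is therefore C5, and its bare end is C7.

Now pair the ends. C2-C7 joins the cyano-bearing carbon of the ylide to the bare methylene end of the alkene. C6-C5 joins the bare methylene end of the ylide to the amide-bearing carbon of the alkene. Each new bond therefore links one substituted carbon to one methylene carbon.

The product `CC(=O)N[C@@H:5]1[CH2:7][C@H:2](C#N)[N:9](C)[CH2:6]1` is a pyrrolidine, a saturated five-membered ring of four carbons and one nitrogen. Going round it, the ring runs N9, C2, C7, C5, C6 and back to N9. The methyl group stays on N9, the cyano group on C2 and the amide nitrogen on C5, while C6 and C7 are the methylene members of the ring. N9 carries no formal charge in the product, and C6 has lost its negative one. C2 and C5 are the two stereocentres as drawn. The transition state has the exo shape.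

Energies are electronic, at B3LYP-D3(BJ)/def2-SVP in the gas phase, counted from the complex of the two partners; how far a bond has come means the share made of its change in Wiberg bond order between the path's two ends. The barrier comes to 12.1 kcal/mol, the reaction energy to -41.9 kcal/mol. The saddle point has C2-C7 at 2.36 Å (bond order 0.30) and C6-C5 at 2.27 Å (bond order 0.35). 33%: so far, on the mean, the two forming bonds have come at the saddle point; over 258 steps of the class, computed alike, the median is 27%, and the middle eight tenths run from 20% to 30%: this step lies over the upper end of that span. Of these steps the half with a reaction energy of -43.0 kcal/mol or under has its saddle points at a median of 26%, the other half at 27%: within a point of each other: in this class the two halves do not part; this step is of the less downhill half. Over 87 classes computed alike the classes' saddle points lie at a median of 27% in the most downhill third of the classes, by their median reaction energies (-107.9 kcal/mol to -31.5 kcal/mol), of 39% in the middle third and of 51% in the third at the uphill end (-9.5 kcal/mol to +39.7 kcal/mol); this step's class, at -43.0 kcal/mol, stands in the first third; for related steps textbooks know this direction, the more downhill the earlier the saddle point, as the Hammond postulate. Eight of ten or more of the steps of this step's class keep within 7 points of its median; allow for as much on a next step of the class. For steps of this kind the more reliable ωB97M-V/def2-TZVP puts the reaction energy about 9 kcal/mol lower than B3LYP-D3(BJ)/def2-SVP does, which would make it about -51 kcal/mol for this step. At ωB97M-V/def2-TZVP the median reaction energy for this step's class would be about -52 kcal/mol in place of -43.0 kcal/mol.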